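`N#C[C:3]#[N+:8][O-:1].COC(=O)[C:5](OC(C)=O)=[CH2:4]`

Which end of the alkene does C3 of this nitrile oxide bond to, and how high is the barrier for each choice?

Let us start with what the drawings show. In `N#C[C:3]#[N+:8][O-:1]` the chain runs from O1 through N8 to C3, and C3 carries a cyano group. In `[CH2:4]=[C:5](OC(C)=O)C(=O)OC` the double bond joins C5 to C4. C5 carries both an ester group and an acetoxy group, and C4 is a bare methylene end with two hydrogens. The two ends of each molecule differ, so they can meet in two ways.

On the path called substituted carbon at carbon, C3-C5 forms and O1-C4 forms: `N#C[C:3]#[N+:8][O-:1].COC(=O)[C:5](OC(C)=O)=[CH2:4]>>COC(=O)[C@@:5]1(OC(C)=O)[C:3](C#N)=[N:8][O:1][CH2:4]1`. On the path called substituted carbon at oxygen, C3-C4 forms and O1-C5 forms: `N#C[C:3]#[N+:8][O-:1].COC(=O)[C:5](OC(C)=O)=[CH2:4]>>COC(=O)[C@:5]1(OC(C)=O)[O:1][N:8]=[C:3](C#N)[CH2:4]1`. Either way two bonds form, and the reacting atoms make a ring of five atoms at the transition state. On both paths C4-C5 drops to a single bond and C3-N8 drops to a double bond. The rings differ in what stands on O1: in `COC(=O)[C@:5]1(OC(C)=O)[CH2:4][O:1][N:8]=[C:3]1C#N` O1 is tied to the methylene carbon C4, and in `COC(=O)[C@@:5]1(OC(C)=O)[CH2:4][C:3](C#N)=[N:8][O:1]1` O1 is tied to C5 with its two groups.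

From the structures alone, what would one expect? The forecaster reasoned that the cyano group would make C3 the atom with the largest lobe of the vacant orbital. The forecaster argued that the acetoxy oxygen would push the filled orbital of the alkene toward C4. It reasoned that C3 should seek C4 and that O1 should then close onto C5. The forecaster thought that the substituted carbon at carbon path would bring C5, with its two groups, up against C3 and its cyano group. It judged that the slender oxygen would meet C5 with less trouble. The forecaster expected that the substituted carbon at oxygen path would have the lower barrier, and that the gap between the two would be clear.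

What follows is electronic energy at ωB97M-V/def2-TZVP on geometries from B3LYP-D3(BJ)/def2-SVP in the gas phase wherever nothing else is named, with each barrier counted from the separated molecules. The blind forecast that the substituted carbon at oxygen path would have the lower barrier holds: the barrier in electronic energy above the separated molecules at ωB97M-V/def2-TZVP//B3LYP-D3(BJ)/def2-SVP in the gas phase on the substituted carbon at oxygen path, 11.0 kcal/mol, is lower than that on the substituted carbon at carbon path, 13.8 kcal/mol. On the size of the gap, the blind forecast of 4.0 kcal/mol for the gap by which the substituted carbon at oxygen path would lie below the other, both barriers taken in electronic energy above the separated molecules at ωB97M-V/def2-TZVP//B3LYP-D3(BJ)/def2-SVP in the gas phase, came out 1.2 kcal/mol too large, which counts as a hit.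

Now let us follow each path to its saddle point, with one convention in hand: bond orders are Wiberg bond orders in the IAO basis, at B3LYP-D3(BJ)/def2-SVP. Take the approach that ties O1 to C4: the saddle point there has C3-C5 at 2.23 Å and O1-C4 at 2.23 Å at the transition state of the substituted carbon at carbon path. In bond order, C3-C5 has made 28% of its change in bond order, and O1-C4 has made 29% of its change in bond order. Set side by side, O1-C4 and C3-C5 are about equally far along at the transition state of the substituted carbon at carbon path.

Now let O1 reach for C5: the saddle point there has C3-C4 at 2.17 Å and O1-C5 at 2.48 Å at the transition state of the substituted carbon at oxygen path. Read the same way, C3-C4 has made 30% of its change in bond order, and O1-C5 has made 16% of its change in bond order. Across the two saddle points, the transition state is early in both paths.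

Back to your question, then. The barrier in electronic energy above the separated molecules at ωB97M-V/def2-TZVP//B3LYP-D3(BJ)/def2-SVP in the gas phase of the substituted carbon at carbon path lies 2.8 kcal/mol above that of the substituted carbon at oxygen path. With that gap in hand, the substituted carbon at oxygen path is favoured over the substituted carbon at carbon path, of the paths computed.

Turning to the two rings as finished products, the reaction energy in electronic energy between the separate, relaxed molecules of the two sides at ωB97M-V/def2-TZVP//B3LYP-D3(BJ)/def2-SVP in the gas phase on the substituted carbon at carbon path, -49.7 kcal/mol, is higher than that on the substituted carbon at oxygen path, -54.8 kcal/mol.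

Last, the same pair of barriers on a second footing: the barrier in electronic energy above the separated molecules at B3LYP-D3(BJ)/def2-SVP in the gas phase on the substituted carbon at oxygen path, 6.8 kcal/mol, is lower than that on the substituted carbon at carbon path, 10.5 kcal/mol.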